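Two molecules stand on the left of the arrow and one on the right: `[CH:8]#[N+:7][NH-:6].COC(OC)/[CH:5]=[CH:1]/C>>COC(OC)[C@@H:5]1[CH:8]=[N:7][NH:6][C@H:1]1C`. In `[CH:8]#[N+:7][NH-:6]`, C8 carries one hydrogen and is bonded to N7, which bears the formal positive charge and has no hydrogen of its own. N7 is bonded in turn to N6, which bears one hydrogen and the formal negative charge. In `C/[CH:1]=[CH:5]/C(OC)OC`, the double bond C5-C1 has a different neighbour at each carbon. C5 bears a carbon that holds two methoxy groups, and C1 bears a methyl group. Each of the two alkene carbons also carries one hydrogen, and the oxygens stand one carbon away from C5.

As drawn, from left to right, this step is a 1,3-dipolar cycloaddition of a nitrile imine to an alkene.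

Two bonds form as drawn, C8-C5 and N6-C1, and N7 gains no new partner. The drawing therefore fixes the pairing: C8 meets the carbon next to the two methoxy groups, and N6 meets the carbon that bears the methyl group. The product as drawn is a five-membered ring holding both nitrogens side by side. C5-C1 drops to a single bond, a double bond joins C8 and N7, N6 keeps its hydrogen, and C5 and C1 are stereocentres.

The drawing ends there, and the energies and bond orders have to come from the calculation. What follows is electronic energy at B3LYP-D3(BJ)/def2-SVP in the gas phase, with each barrier counted from the complex of the two partners, wherever nothing else is named. Charges are IAO charges and bond orders are Wiberg bond orders in the IAO basis.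

The atoms to watch are the two pairs C8 and C5, and N6 and C1. 2% into the stretch of the path in which the bonds change, the electronic energy at B3LYP-D3(BJ)/def2-SVP in the gas phase stands at 7.7 kcal/mol above the complex of the two partners; C8-C5 is 2.65 Å long (bond order 0.06), N6-C1 is 2.72 Å long (0.06).

Where does the transition state lie? The transition state is reached at 33% of the stretch of the path in which the bonds change.

How high is that saddle point? The calculation gives an 11.9 kcal/mol barrier above the complex of the two partners, in electronic energy at B3LYP-D3(BJ)/def2-SVP in the gas phase. Beside it stands a 12.8 kcal/mol barrier above the complex of the two partners, in electronic energy at ωB97M-V/def2-TZVP//B3LYP-D3(BJ)/def2-SVP in the gas phase.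

How is this transition state to be placed between early and late? Early or late is judged here by the bond orders: on average the two forming bonds have come 24% of their way at the transition state (early under 40%, late over 60%), which makes it early; the place on the way, in per cent of the stretch, is a second measure. The path runs in one stage.

Beyond the transition state, the pairs to read are again C8 and C5, and N6 and C1. 76% into the stretch of the path in which the bonds change, the electronic energy at B3LYP-D3(BJ)/def2-SVP in the gas phase stands at 17.6 kcal/mol below the complex of the two partners; C8-C5 is 1.73 Å long (bond order 0.85), N6-C1 is 2.01 Å long (0.72).

At 76% of that stretch the path is not yet at its end: the energy there lies 39.1 kcal/mol above the minimum at the product end of the path. The step as a whole comes out with a -56.7 kcal/mol reaction energy between the minima at the two ends of the path, in electronic energy at B3LYP-D3(BJ)/def2-SVP in the gas phase.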